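`CC[C:4](=[O:7])/[CH:2]=[C:1](/C)[O:5][C:3](=O)OC>>CC/[C:4]([O:7][C:3](=O)OC)=[CH:2]/[C:1](C)=[O:5]`

`CCS[C:3](=O)[O:5]/[C:1](C)=[CH:2]\[C:4](CC)=[O:7]>>CCS[C:3](=O)[O:7]/[C:4](CC)=[CH:2]\[C:1](C)=[O:5]`

As drawn, from left to right, either reaction is a 1,5-shift of an acyl group between the two oxygens of an enol ester of a 1,3-dicarbonyl compound.

Same in both the methoxy member and the ethylthio member: the six-carbon backbone, with a methyl group on C1 and an ethyl group on C4. C1 is double-bonded to C2, which carries one hydrogen and is joined to C4. C4 is a ketone carbon with O7 as its carbonyl oxygen. O5 sits on C1 and links it to C3, a carbonyl carbon. The bond changes are shared: O7-C3 forms and O5-C3 breaks. C4-C2 rises to a double bond, C1-O5 rises to a double bond, O7-C4 drops to a single bond and C2-C1 drops to a single bond. The one change sits on C3: the methoxy member has a methoxy group there, attached through its oxygen, and the ethylthio member has an ethylthio group, attached through its sulfur. That puts the varied group directly on the atom that gains a bond to O7 and loses its bond to O5. In each product, C3 and its group hang on O7, C4 is an enol carbon double-bonded to C2, and C1 is a methyl ketone carbon with O5 as its carbonyl oxygen.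

The barriers are given at B3LYP-D3(BJ)/def2-SVP, in the gas phase, all of them; at 1.0 kcal/mol or less a gap counts as too close to call; the two barriers have the same kind of zero: the reactant at its lowest located minimum; both kinds of energy are computed on one set of geometries, optimised at B3LYP-D3(BJ)/def2-SVP, with the harmonic frequencies from there; 298.15 K and 1 atm, ideal gas, are the conditions of the free energies.

The barriers in electronic energy are 17.1 kcal/mol for the methoxy member and 18.8 kcal/mol for the ethylthio member; the methoxy member's is the lower by 1.7 kcal/mol.

In free energy, the methoxy member has a barrier of 17.0 kcal/mol and the ethylthio member one of 18.1 kcal/mol: the methoxy member has the lower barrier, by 1.1 kcal/mol.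

From electronic energy to free energy the methoxy member's barrier moves by -0.1 kcal/mol and the ethylthio member's by -0.7 kcal/mol; taken as the ethylthio member's barrier less the methoxy member's, the gap is +1.7 kcal/mol in electronic energy and +1.1 kcal/mol in free energy, a move of 0.6 kcal/mol.

Across 311 counted pairs of 235 reactions in this class, a barrier's move has a median size of 0.6 kcal/mol, a gap's move one of 0.4 kcal/mol, and eight of ten gaps move by no more than 0.7 kcal/mol; counted over the 175 pairs whose gap is called in electronic energy: the same order in free energy in 148, the other order in none, too close to call in 27; this pair is one of those counted.

For a further pair of this class, the gap in electronic energy carries over to free energy as it is, within 0.7 kcal/mol in eight cases of ten; the barriers themselves move somewhat further: 0.6 kcal/mol in the median against 0.4 kcal/mol, less than twice as far; how true the harmonic treatment is lies outside these numbers.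

For this pair the gap's move is 0.6 kcal/mol: within the 0.7 kcal/mol that covers eight cases of ten; the order of the two holds, with the methoxy member the lower in electronic energy as in free energy.

How often such an estimate holds was counted on some computed cases of the class; for further cases it may hold less often.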